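`C=C/[CH:1]=[N+:9](/C)[O-:7].C/[CH:2]=[CH:3]/C>>C=C[C@@H:1]1[N:9](C)[O:7][C@H:3](C)[C@H:2]1C`

`C=C/[CH:1]=[N+:9](/C)[O-:7].C/[CH:3]=[CH:2]/C=O>>C=C[C@@H:1]1[N:9](C)[O:7][C@H:3](C)[C@H:2]1C=O`

As drawn, from left to right, either reaction is a 1,3-dipolar cycloaddition of a nitrone to an alkene.

One change between the drawings, and it sits on C2: the methyl member has a methyl group there, the formyl member a formyl group. C2 is a reacting atom, so the changed group stands directly on an atom that takes a new bond. The rest is common to both. The nitrone has a vinyl group on C1, a double bond C1-N9, a methyl group and the formal positive charge on N9, and O7 on N9 with the formal negative charge. The alkene partner has its double bond between C2 and C3, a methyl group on C3, and is trans as drawn. Two bonds form: C1-C2 and O7-C3. Nothing breaks as drawn. C1-N9 drops to a single bond, and so does C2-C3. Each product is a neutral five-membered ring running C1, C2, C3, O7, N9 and back to C1, with the nitrogen and oxygen neighbours. The vinyl group stays on C1, the methyl groups stay on N9 and C3, and the group on C2 comes through untouched in each member's product.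

The two barriers have the same kind of zero: the separated molecules; the geometries come from B3LYP-D3(BJ)/def2-SVP for both levels; electronic energy and the gas phase apply to every barrier here; which barrier is the lower is said only for gaps over 1.0 kcal/mol.

For the methyl member the barrier at B3LYP-D3(BJ)/def2-SVP is 13.2 kcal/mol, for the formyl member it is 4.3 kcal/mol; the formyl member's is the lower by 8.9 kcal/mol.

At B3LYP-D3(BJ)/def2-TZVP, the methyl member has a barrier of 18.5 kcal/mol and the formyl member one of 10.8 kcal/mol: the formyl member has the lower barrier, by 7.7 kcal/mol.

With the change of level the methyl member's barrier moves by +5.3 kcal/mol and the formyl member's by +6.5 kcal/mol; the gap, the formyl member's barrier less the methyl member's, goes from -8.9 kcal/mol to -7.7 kcal/mol: a move of 1.2 kcal/mol.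

Taking the counted pairs of the class together, 348 pairs of 443 reactions, barriers move by 5.6 kcal/mol in the median, gaps by 0.5 kcal/mol, each taken without its sign; in eight of ten pairs the gap moves by 1.0 kcal/mol at most; of the 252 pairs whose gap is called at B3LYP-D3(BJ)/def2-SVP, the order at B3LYP-D3(BJ)/def2-TZVP is the same in 223, the reverse in 2 and too close to call in 27; this pair is among those counted.

With a further pair of the class in view, the gap at B3LYP-D3(BJ)/def2-SVP carries over to B3LYP-D3(BJ)/def2-TZVP as it is, within 1.0 kcal/mol in eight cases of ten; the barriers themselves move at least twice as far: 5.6 kcal/mol in the median against 0.5 kcal/mol; these numbers are on the change of level alone, not on how true either level is.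

The gap of this pair moves by 1.2 kcal/mol, which lies beyond the 1.0 kcal/mol that covers eight cases of ten; the formyl member has the lower barrier at B3LYP-D3(BJ)/def2-SVP and at B3LYP-D3(BJ)/def2-TZVP alike: the order holds.

How often such an estimate holds was counted on some computed cases of the class; for further cases it may hold less often.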